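How high does the transition state of `CC(C)=CCC[C@](C)([CH:8]=[CH2:9])OCC#C.C1C(CCCC1)[C:6]#[N+:4][O-:2]>>C#CCO[C@@]([C@H:8]1[CH2:9][C:6](C2CCCCC2)=[N:4][O:2]1)(CCC=C(C)C)C` stand, and what does it look like? In kind, the step is a cycloaddition of a nitrile oxide to a terminal alkene.

In the substrate the reacting double bond is C8-C9. C9 is a terminal methylene carbon, while C8 bears one hydrogen and is joined to a carbon that carries no hydrogen. That neighbouring carbon holds a methyl group, an oxygen with a propargyl group on it, and a chain that ends in a second double bond with two methyl groups. In the cyclohexyl nitrile oxide, C6 bears the cyclohexyl ring and is drawn with a triple bond to N4. N4 carries a positive formal charge and O2 a negative one.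

Two bonds form: C9-C6 and C8-O2. In the product, O2 is bonded to C8 and C6 to the terminal C9. C8-C9 turns into a single bond. C6-N4 is drawn triple in the reactant and double in the product, and N4-O2 is drawn single on both sides. The product contains a five-membered ring with oxygen and nitrogen side by side, and the triple bond and the second double bond of the substrate are drawn unchanged in it.

Do the two new bonds form to the same extent at the transition state? How much of each bond of the reactants remains there? For these questions, charges and Wiberg bond orders were taken from GFN2-xTB. Geometries and energies rest on the neural network potential OrbMol v2. The potential imitates ωB97M-V with def2-TZVPD. A small network trained on similar steps at the potential's target DFT level corrected both geometries and energies.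

The optimised structure at the saddle point has 2.14 Å for C9-C6 and 2.33 Å for C8-O2 at the saddle. The new bonds appear there as C9-C6 with a bond order of 0.27 and C8-O2 with a bond order of 0.18. Of the bonds present in the reactants, the same structure holds C8-C9 with a bond order of 1.69, C6-N4 with a bond order of 2.11 and N4-O2 with a bond order of 1.35. Beside these stand C9-C6 measuring 1.50 Å at the product end of the path and C8-O2 measuring 1.44 Å at the product end.

Which molecule gives up charge? The substrate has given up electron density at the transition state, and the cyclohexyl nitrile oxide has taken up electron density at the transition state.

The height of the transition state and the energy of the whole step remain open. Throughout, barriers count from the isolated molecules, in gas-phase electronic energy. The step comes with a 10.4 kcal/mol barrier. Where does it finish? The computation finds a -52.4 kcal/mol reaction energy, between the separated, relaxed molecules of the two sides. The barrier rests on a single initial conformer.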